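`[CH:5]#[N+:1][O-:4].COC(=O)[C:3]#[C:2]C(F)(F)F`

Student: How high is the barrier for this cycloaddition, and how does the number depend on the level at which it is evaluated?

Tutor: Begin with the ring of five reacting atoms at the saddle point: C5, N1 and O4 come from `[CH:5]#[N+:1][O-:4]`, while C2 and C3 come from `COC(=O)[C:3]#[C:2]C(F)(F)F`. In the alkyne, C2 carries the trifluoromethyl group and C3 carries the methyl ester group. Two bonds form: C5-C2 is a new bond from the carbon end of the three-atom partner, and O4-C3 is a new bond from its oxygen end. The product is `COC(=O)[c:3]1[o:4][n:1][cH:5][c:2]1C(F)(F)F`, in which the ester stands on the carbon next to the ring oxygen.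

The saddle point and the minima on both sides were optimised at B3LYP-D3(BJ)/def2-SVP in the gas phase. The two remaining levels are single points on those structures. A word on conventions is needed here: unless something else is named, an energy here is an electronic energy at B3LYP-D3(BJ)/def2-SVP in the gas phase, and a barrier is counted from the separated molecules.

What is open? Which way does each of the two single-point levels shift the barrier, and by how much? How high is the barrier at each of the three? What does each level make of the reaction energy?

Take the shifts in turn, keeping the related method next to the geometry's own level. Set against B3LYP-D3(BJ)/def2-SVP, B3LYP/6-31G(d)//B3LYP-D3(BJ)/def2-SVP raises the barrier, counted from the separated molecules, by 3.5 kcal/mol, both in electronic energy in the gas phase. For the remaining level, set against B3LYP-D3(BJ)/def2-SVP, ωB97X-D/def2-TZVP//B3LYP-D3(BJ)/def2-SVP raises the barrier, counted from the separated molecules, by 6.5 kcal/mol, both in electronic energy in the gas phase.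

Now the barriers themselves, in the same order. For this saddle point, the barrier in electronic energy above the separated molecules in the gas phase, always with the saddle point and the minima on both sides as optimised at B3LYP-D3(BJ)/def2-SVP, comes to 6.4 kcal/mol at B3LYP-D3(BJ)/def2-SVP, 9.9 kcal/mol at B3LYP/6-31G(d) and 12.9 kcal/mol at ωB97X-D/def2-TZVP.

The reaction energies come from the same calculations. At the geometry's own level the cycloaddition has a -87.0 kcal/mol reaction energy in electronic energy between the separate, relaxed molecules of the two sides at B3LYP-D3(BJ)/def2-SVP in the gas phase. The next level in the order yields a -85.5 kcal/mol reaction energy in electronic energy between the separate, relaxed molecules of the two sides at B3LYP/6-31G(d)//B3LYP-D3(BJ)/def2-SVP in the gas phase. The third evaluation comes to a -86.7 kcal/mol reaction energy in electronic energy between the separate, relaxed molecules of the two sides at ωB97X-D/def2-TZVP//B3LYP-D3(BJ)/def2-SVP in the gas phase.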